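The bonds that have to break and change are all in this drawing: `C[c:4]1[n:8][n:1][n:3](-c2cc(F)cc(F)c2)[n:6]1>>C[C:4]#[N+:6][N-:3]c1cc(F)cc(F)c1.[N:8]#[N:1]`. Two bonds must break, C4-N8 and N3-N1. Nothing forms between atoms that start apart. The ring on the left has five atoms, C4, N8, N1, N3 and N6, with the methyl group on C4 and the difluorophenyl group on N3. On the right, N1 and N8 have left as dinitrogen, drawn with a triple bond between them, and C4 and N6 are drawn with a triple bond as well. N6 carries a formal positive charge there and N3 a formal negative charge, and N3 keeps the difluorophenyl group. As drawn, from left to right, this step is a loss of dinitrogen from a 2,5-disubstituted tetrazole to a nitrile imine.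

We have the saddle point and the minima on both sides as optimised at B3LYP-D3(BJ)/def2-SVP, and that is where our geometries come from. Every other level we look at today is a single point on those geometries. That leaves us with questions for the board. How high is this saddle point above the tetrazole at each level? How far does the number differ from one level to the next? And what reaction energy stands beside each barrier? One convention for the board: barriers are counted from the reactant at its lowest located minimum; unless something else is named they are given in electronic energy, in the gas phase, at B3LYP-D3(BJ)/def2-SVP.

Let us begin where the geometries were found. The calculation finds a barrier of 37.6 kcal/mol in electronic energy above the reactant at its lowest located minimum at B3LYP-D3(BJ)/def2-SVP in the gas phase. Beside that barrier we write a reaction energy of 19.5 kcal/mol in electronic energy between the separate, relaxed molecules of the two sides at B3LYP-D3(BJ)/def2-SVP in the gas phase.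

Now we leave the structures alone and change the level. The first single point comes out with a barrier of 46.2 kcal/mol in electronic energy above the reactant at its lowest located minimum at M06-2X/6-31G(d)//B3LYP-D3(BJ)/def2-SVP in the gas phase. The step as a whole carries a reaction energy of 22.9 kcal/mol in electronic energy between the separate, relaxed molecules of the two sides at M06-2X/6-31G(d)//B3LYP-D3(BJ)/def2-SVP in the gas phase. Going from B3LYP-D3(BJ)/def2-SVP to M06-2X/6-31G(d)//B3LYP-D3(BJ)/def2-SVP, in electronic energy in the gas phase, raises the barrier, counted from the reactant at its lowest located minimum, by 8.5 kcal/mol.

We hold on to that functional and change the basis set. This single point yields a barrier of 43.6 kcal/mol in electronic energy above the reactant at its lowest located minimum at M06-2X/def2-TZVP//B3LYP-D3(BJ)/def2-SVP in the gas phase. For the two sides of the drawing we write down a reaction energy of 15.4 kcal/mol in electronic energy between the separate, relaxed molecules of the two sides at M06-2X/def2-TZVP//B3LYP-D3(BJ)/def2-SVP in the gas phase. Going from B3LYP-D3(BJ)/def2-SVP to M06-2X/def2-TZVP//B3LYP-D3(BJ)/def2-SVP, in electronic energy in the gas phase, raises the barrier, counted from the reactant at its lowest located minimum, by 6.0 kcal/mol.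

Next comes a different functional on that same basis set. What does the saddle point cost there? We note a barrier of 43.8 kcal/mol in electronic energy above the reactant at its lowest located minimum at PBE0-D3(BJ)/def2-TZVP//B3LYP-D3(BJ)/def2-SVP in the gas phase. With it goes a reaction energy of 24.7 kcal/mol in electronic energy between the separate, relaxed molecules of the two sides at PBE0-D3(BJ)/def2-TZVP//B3LYP-D3(BJ)/def2-SVP in the gas phase. Going from B3LYP-D3(BJ)/def2-SVP to PBE0-D3(BJ)/def2-TZVP//B3LYP-D3(BJ)/def2-SVP, in electronic energy in the gas phase, raises the barrier, counted from the reactant at its lowest located minimum, by 6.1 kcal/mol.

For the saddle point, the last entry on the board is a barrier of 48.0 kcal/mol in electronic energy above the reactant at its lowest located minimum at ωB97X-D/def2-SVP//B3LYP-D3(BJ)/def2-SVP in the gas phase. Next to it stands a reaction energy of 25.9 kcal/mol in electronic energy between the separate, relaxed molecules of the two sides at ωB97X-D/def2-SVP//B3LYP-D3(BJ)/def2-SVP in the gas phase. Going from B3LYP-D3(BJ)/def2-SVP to ωB97X-D/def2-SVP//B3LYP-D3(BJ)/def2-SVP, in electronic energy in the gas phase, raises the barrier, counted from the reactant at its lowest located minimum, by 10.4 kcal/mol.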